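Problem. Water adds across the nitrogen-oxygen double bond of a tertiary alkyl nitroso compound: `CC(C)(N)C(C)(C)[N:7]=[O:5].[OH2:8]>>CC(C)(N)C(C)(C)[N:7]([OH:5])[OH:8]`. How high is the barrier of this addition, and what is its reaction energy? The convention for the answer is this: barriers are counted from the separate reactants, each as the data set optimised it on its own; unless something else is named they are given in electronic energy, in the gas phase, at B3LYP-D3/TZVP. The saddle point and the energies, at B3LYP-D3/TZVP, come from the RGD1 data set, which assigned the saddle point to this reaction with a trained classifier and reports no path followed from it at a DFT level; ours, on the data set's geometries, are the bond orders and charges, at B3LYP-D3(BJ)/def2-SVP.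

Solution. Read the drawn structures. The reactant `CC(C)(N)C(C)(C)[N:7]=[O:5]` carries a nitroso group on a carbon with two methyl groups, and the neighbouring carbon holds an amino group and two further methyl groups. None of that carbon framework differs between the two sides. The second reactant is water, `[OH2:8]`. The product `CC(C)(N)C(C)(C)[N:7]([OH:5])[OH:8]` has two hydroxyl groups on N7. One of them is the old nitroso oxygen O5, now bearing the former H8. The other is O8, the oxygen that came with the water.

Three bonds are therefore made or unmade. N7-O8 forms. O5-H8 forms. O8-H8 breaks. The double bond N7-O5 drops to a single bond. The atoms involved are N7, O5, H8 and O8, so the reacting atoms close a ring of four at the transition state.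

What does that ring look like at the saddle point? The calculation gives lengths of 1.88 Å for N7-O8 and 1.18 Å for O5-H8 and 1.29 Å for O8-H8 at the transition state. Where does H8 sit between its two oxygens? By the distances, O8-H8 at the transition state, 1.29 Å, is longer than O5-H8, 1.18 Å.

How far has each bond changed at that one geometry? A word on the measure is needed: the charges are IAO charges and the bond orders are of Wiberg's kind, in the IAO basis, at B3LYP-D3(BJ)/def2-SVP on the data set's geometries. On the new bond to nitrogen, N7-O8 has made 60% of its change in bond order at the transition state. On the two bonds to the hydrogen, O5-H8 has made 55% of its change in bond order, and O8-H8 has made 56% of its change in bond order. For the old double bond the calculation finds an N7-O5 bond order of 1.19. Do the changes keep pace with each other? The calculation gives a synchronicity of 0.97 at the transition state, and the saddle point is central.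

How is the charge spread around the ring? The two oxygens carry -0.47 e on O5 at the transition state and -0.57 e on O8. Between them, the hydrogen has 0.34 e on H8.

How high, then, is the climb to this four-membered ring? The calculation gives a barrier of 46.5 kcal/mol in electronic energy at B3LYP-D3/TZVP in the gas phase (above the separate reactants, each as the data set optimised it on its own). Where does the dihydroxy product stand in energy? The calculation finds a reaction energy in electronic energy at B3LYP-D3/TZVP in the gas phase (between the molecules of the two sides, each as the data set optimised it on its own) that comes to 13.2 kcal/mol. And what does the way back cost, with water leaving again? For that direction the calculation gives a reverse barrier in electronic energy at B3LYP-D3/TZVP in the gas phase (above the product as the data set optimised it on its own) that comes to 33.3 kcal/mol.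

Answer: a barrier of 46.5 kcal/mol in electronic energy at B3LYP-D3/TZVP in the gas phase (above the separate reactants, each as the data set optimised it on its own); a reaction energy of 13.2 kcal/mol in electronic energy at B3LYP-D3/TZVP in the gas phase (between the molecules of the two sides, each as the data set optimised it on its own).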